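The opening thought on seeing `C/[N+:1]([CH2-:8])=[CH:9]\C.c1cc(C[C:5]#[CH:2])co1>>C[N:1]1[CH2:8][C:5](Cc2ccoc2)=[CH:2][C@H:9]1C` concerns the left-hand molecule, whose nitrogen stands between a carbon with a formal negative charge and a carbon that carries a methyl group. C8 is the negative carbon, C9 is the methyl-bearing one, and N1 holds the formal positive charge and a double bond to C9. The right-hand molecule offers a triple bond from C2, a terminal carbon, to C5, which bears a methylene link to a furan ring. Two bonds must form, C8-C5 and C9-C2, and they close a ring of five atoms. In the product `C[C@@H:9]1[CH:2]=[C:5](Cc2ccoc2)[CH2:8][N:1]1C`, C2-C5 drops to a double bond, C9-N1 drops to a single bond, and the furan ring stands untouched on its methylene link. As drawn, from left to right, this step is a 1,3-dipolar cycloaddition of an azomethine ylide to an alkyne. Partner A is `[CH2-:8]/[N+:1](C)=[CH:9]/C`, which bears N1, C8 and C9, and partner B is `[CH:2]#[C:5]Cc1ccoc1`, which bears C2 and C5.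

The forecaster judged partner A to be a reactive dipole with no withdrawing group, one whose frontier orbital should lie high. It pictured partner A as the electron-rich side of the encounter. It reasoned that the step would be governed by donation from partner A into the alkyne. The forecaster thought that the furylmethyl group would neither polarize the triple bond strongly nor lower its acceptor orbital much. It reasoned that the reactive dipole and the plain alkyne would pull the barrier in opposite directions. The forecaster expected the terminal carbon C2 to be the more accessible and more electrophilic end of the alkyne. It expected the furylmethyl group on C5 to hold back the C8-C5 contact. C9-C2 should therefore be the more advanced bond and the shorter of the two at the transition state. The forecaster expected a strongly exothermic step, because two pi bonds would become two sigma bonds. It concluded that the transition state should stand early, with long forming bonds.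

The energy of the climb comes next. Unless something else is named, barriers are counted from the complex of the two partners and given in electronic energy, in the gas phase, at PBE0-D3(BJ)/def2-TZVP//B3LYP-D3(BJ)/def2-SVP. The calculation gives a barrier of 1.9 kcal/mol at PBE0-D3(BJ)/def2-TZVP//B3LYP-D3(BJ)/def2-SVP in the gas phase, in electronic energy, above the complex of the two partners. The blind forecast of 11.0 kcal/mol for the barrier in electronic energy above the complex of the two partners at PBE0-D3(BJ)/def2-TZVP//B3LYP-D3(BJ)/def2-SVP in the gas phase proved 9.1 kcal/mol too high. The path runs in one stage. Beyond the saddle point lies the product, with a reaction energy of -84.4 kcal/mol at PBE0-D3(BJ)/def2-TZVP//B3LYP-D3(BJ)/def2-SVP in the gas phase, in electronic energy, between the minima at the two ends of the path.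

The climb can be taken apart by separating the saddle point into its two partners. Each partner pays for its new shape: the electronic distortion energy of partner A at B3LYP-D3(BJ)/def2-SVP in the gas phase, 3.3 kcal/mol, is smaller than that of partner B, 4.8 kcal/mol. Once distorted, the two partners meet with an electronic interaction energy of -13.3 kcal/mol between the two distorted partners at the transition state at B3LYP-D3(BJ)/def2-SVP in the gas phase. The frontier orbitals are the next thing to look at. Partner A has the HOMO of partner A at -3.9 eV at B3LYP-D3(BJ)/def2-SVP and the LUMO of partner A at 0.1 eV at B3LYP-D3(BJ)/def2-SVP. Partner B has the HOMO of partner B at -6.4 eV at B3LYP-D3(BJ)/def2-SVP and the LUMO of partner B at 0.1 eV at B3LYP-D3(BJ)/def2-SVP. The gap from the HOMO of partner A to the LUMO of partner B at B3LYP-D3(BJ)/def2-SVP, 4.0 eV, is smaller than the gap from the HOMO of partner B to the LUMO of partner A at B3LYP-D3(BJ)/def2-SVP, 6.5 eV.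

Charge and bonding at the saddle point follow from here. The charges are IAO charges and the bond orders are of Wiberg's kind, in the IAO basis, at B3LYP-D3(BJ)/def2-SVP. Partner A has given up 0.13 e of charge at the transition state, and partner B has taken up 0.13 e of charge at the transition state. Within partner A, the carbon C8 carries -0.40 e on C8 at the reactant end of the path, and then -0.34 e on C8 at the transition state. Its neighbour across nitrogen, C9, carries -0.19 e on C9 at the reactant end of the path, and then -0.14 e on C9 at the transition state.

The geometry comes down to the two new contacts. N1, C8, C5, C2 and C9 form a ring of five atoms at the transition state. The contact at the terminal carbon has a C9-C2 distance of 2.57 Å, and the finished ring has a C9-C2 distance of 1.52 Å at the product end of the path. The blind forecast of 2.25 Å for C9-C2 at the transition state proved 0.32 Å too short. Across the ring, the contact at C5 has a C8-C5 distance of 2.55 Å, and the finished ring has a C8-C5 distance of 1.52 Å at the product end of the path. The blind forecast of 2.40 Å for C8-C5 at the transition state proved 0.15 Å too short, which counts as a hit. C9-C2 at the transition state, 2.57 Å, and C8-C5, 2.55 Å, are about the same.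

Bond orders measure the two contacts in another way, and the saddle point has C9-C2 with a bond order of 0.17 at the transition state and C8-C5 with a bond order of 0.17. On average the two forming bonds stand at 16% of their change in bond order. At the transition state, C8-C5 and C9-C2 are about equally far along, with a synchronicity of 0.98 at the transition state. In partner B the triple bond appears as C2-C5 with a bond order of 2.68 at the transition state. In partner A the two bonds to nitrogen appear as C9-N1 with a bond order of 1.36 and C8-N1 with a bond order of 1.33. The remaining question is where the saddle point stands on the path. The blind forecast that the transition state would be early holds: the saddle point is early.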